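Look at what sits on and next to the reacting atoms in `C[C:6](=[CH2:8])[CH2:1][O:5][S@@:2](=O)c1ccc(Br)cc1>>C[C:6]([CH2:8][S:2](=O)(c1ccc(Br)cc1)=[O:5])=[CH2:1]`: a methyl group on C6, and on the sulfur S2 a para-bromophenyl group and a doubly bonded oxygen. The step drawn here, read from left to right, is a [2,3] rearrangement of an allyl sulfinate to an allyl sulfone.

What does the reactant hold between those groups? C6 is joined by a double bond to the terminal methylene C8 and by a single bond to a second methylene, C1. C1 is bonded to O5, and O5 to S2, which gives a chain of five atoms from C8 to S2. Which bonds are drawn as changing? C1-O5 breaks, and C8-S2 forms. At the saddle point, C8, C6, C1, O5 and S2 are the reacting atoms, and they form a ring of five atoms. What is new in the product? C6-C1 rises to a double bond, which makes C1 the terminal methylene. C8-C6 drops to a single bond, and C8 now bears the sulfur. O5-S2 rises to a double bond, and S2 now carries two doubly bonded oxygens.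

Counted from the reactant at its lowest located minimum: electronic energies, gas phase, geometries from B3LYP-D3(BJ)/def2-SVP throughout. At B3LYP-D3(BJ)/def2-SVP this step's barrier is 36.5 kcal/mol, at ωB97M-V/def2-TZVP 38.7 kcal/mol: a move by +2.2 kcal/mol. In its class the 98 steps computed alike have a median move of +0.7 kcal/mol; eight of ten moves range from -0.7 kcal/mol to +1.6 kcal/mol: this step lies over the upper end of that span. The class moves by +0.7 kcal/mol in the median, by less than its allowance; on a single step the median may help or not; the ωB97M-V/def2-TZVP barrier of a next step computed alike is estimated from its B3LYP-D3(BJ)/def2-SVP barrier by adding the class's median, and 1.4 kcal/mol is the allowance: among the steps counted the allowance covered eight of ten or more. If nothing is added, this step's barrier at B3LYP-D3(BJ)/def2-SVP is 2.2 kcal/mol off the one at ωB97M-V/def2-TZVP; after the median is added the sum, 37.2 kcal/mol, stands 1.5 kcal/mol away, outside the allowance. This step is not among the 98 steps counted.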